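On seeing `c1c2c[c:9]([C:2](=[CH2:6])c3cc(c(OC)c(c3)OC)OC)oc2ccc1.C[CH:1]C>>c1c2c[c:9]([C:2](c3cc(c(c(c3)OC)OC)OC)[CH2:6][CH:1](C)C)oc2ccc1`, the forecaster reasoned that a weak pi bond would be traded for a sigma bond. In kind, the step is an attack of a carbon radical at the methylene carbon of a vinyl arene. C6 is the methylene carbon of the substrate, and C1 is the radical carbon of the isopropyl radical. C6-C1 forms, and C6-C2 drops to a single bond. In the product the radical centre stands on C2, which carries the trimethoxyphenyl ring and, through C9, the benzofuran ring.

The forecaster thought the resulting radical would be delocalised into both rings, which should make the step strongly favourable. It argued that the isopropyl radical should be electron rich and that the conjugated alkene should have a low-lying acceptor orbital. The forecaster inferred that polar assistance should add some stabilisation. For so favourable a step, the forecaster reasoned that the transition state should be early, with a long forming bond. The forecaster guessed a value for C6-C1 in the transition structure from the secondary radical and the strongly activated alkene. The forecaster reasoned that the barrier counted from the bound pair should exceed the intrinsic barrier from separated partners. It pictured the isopropyl radical against the large, polarisable aromatic surface of the substrate, gaining dispersion stabilisation. The forecaster argued that part of this contact would be given up at the approach to C6, and that this loss should raise the barrier.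

The source of the energies and geometries is OrbMol v2, which is a neural network potential. Throughout, energies are gas-phase electronic energy, measured from the complex of both partners. The computation gives a C6-C1 distance of 2.40 Å in the transition state. The guess of 2.35 Å for C6-C1 ended up 0.05 Å too short. Next comes C6-C1 measuring 1.55 Å at the product end. The drawn double bond shows C6-C2 measuring 1.33 Å at the start of the path, C6-C2 measuring 1.36 Å in the transition state and C6-C2 measuring 1.50 Å at the path's end. The link from C2 into the benzofuran ring shows C2-C9 of length 1.47 Å at the path's reactant end, C2-C9 measuring 1.46 Å in the transition state and C2-C9 measuring 1.39 Å at the product end of the path.

Now the energies. This step has a reaction energy of -36.3 kcal/mol, between the minima at either end. For the transition state, the computation gives a barrier of 4.4 kcal/mol. The blind guess of 6.0 kcal/mol for the barrier ended up 1.6 kcal/mol too high. Only one starting conformer and arrangement of the partners was followed. The potential imitates ωB97M-V in def2-TZVPD.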